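`COC(=O)C[N+:6](=[CH2:3])[O-:4].C1CC1[CH:2]=[CH2:9]`

Look first at what sits on the reacting atoms. Nitrogen N6 carries a formal positive charge, and its oxygen O4 a formal negative one. N6 also bears the methylene end C3 and a side chain that ends in a methyl ester. C3 itself has only hydrogens on it. In the other molecule, C2 bears a cyclopropyl group and C9 is a bare methylene end. Here is the step as drawn: `COC(=O)C[N+:6](=[CH2:3])[O-:4].C1CC1[CH:2]=[CH2:9]>>COC(=O)C[N:6]1[CH2:3][CH2:9][C@@H:2](C2CC2)[O:4]1`. The step drawn here, read from left to right, is a 1,3-dipolar cycloaddition of a nitrone to an alkene. Which bonds change? C3-C9 forms and O4-C2 forms, while C3-N6 and C9-C2 each drop to a single bond. The product holds a ring of five atoms.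

Before any number, how high might the climb be? The forecaster reasoned that the ester-bearing side chain would speed the addition slightly. It reasoned that the bare carbon C3 would keep the barrier from climbing. The forecaster judged the alkene to be unactivated and expected a barrier to match. As for the overall energy, the forecaster argued that trading two pi bonds for two sigma bonds would release energy. It expected the new ring to give some of that back.

Now, what do we mean by the barrier? Energies are given in electronic energy at ωB97M-V/def2-TZVP//B3LYP-D3(BJ)/def2-SVP in the gas phase and a barrier is counted from the separated molecules, unless something else is named. The transition state computed for this step is the endo one; the exo one lies lower in energy. The calculation arrives at a 12.1 kcal/mol barrier above the separated molecules, in electronic energy at ωB97M-V/def2-TZVP//B3LYP-D3(BJ)/def2-SVP in the gas phase. The blind forecast of 14.0 kcal/mol for the barrier in electronic energy above the separated molecules at ωB97M-V/def2-TZVP//B3LYP-D3(BJ)/def2-SVP in the gas phase was 1.9 kcal/mol too high, which counts as a hit.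

What happens if you keep the structures and change the method? One set of structures, the saddle point and the minima on both sides as optimised at B3LYP-D3(BJ)/def2-SVP, gives a barrier in electronic energy above the separated molecules in the gas phase of 5.3 kcal/mol at B3LYP-D3(BJ)/def2-SVP, 14.6 kcal/mol at B3LYP/6-31G(d), 4.6 kcal/mol at B3LYP-D3(BJ)/6-31G(d), 11.1 kcal/mol at B3LYP-D3(BJ)/def2-TZVP and 12.1 kcal/mol at ωB97M-V/def2-TZVP. Now compare each with the method of the geometry. With B3LYP-D3(BJ)/def2-SVP as the reference, B3LYP/6-31G(d)//B3LYP-D3(BJ)/def2-SVP gives a barrier, counted from the separated molecules, that is 9.3 kcal/mol higher, in electronic energy in the gas phase. Next, with B3LYP-D3(BJ)/def2-SVP as the reference, B3LYP-D3(BJ)/6-31G(d)//B3LYP-D3(BJ)/def2-SVP moves the barrier, counted from the separated molecules, by no more than 0.7 kcal/mol, in electronic energy in the gas phase: the two values count as about the same. Then, with B3LYP-D3(BJ)/def2-SVP as the reference, B3LYP-D3(BJ)/def2-TZVP//B3LYP-D3(BJ)/def2-SVP gives a barrier, counted from the separated molecules, that is 5.8 kcal/mol higher, in electronic energy in the gas phase.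

And if you surround the molecules with a continuum? Going from the gas phase to a conductor-like polarizable continuum model of acetonitrile at B3LYP-D3(BJ)/def2-SVP, in electronic energy, raises the barrier, counted from the separated molecules, by 3.9 kcal/mol, and going from the gas phase to the SMD (solvation model based on density) continuum model of acetonitrile at B3LYP-D3(BJ)/def2-SVP, in electronic energy, raises the barrier, counted from the separated molecules, by 3.8 kcal/mol. Now take the second solvent. Going from the gas phase to a conductor-like polarizable continuum model of toluene at B3LYP-D3(BJ)/def2-SVP, in electronic energy, raises the barrier, counted from the separated molecules, by 2.1 kcal/mol, and going from the gas phase to the SMD (solvation model based on density) continuum model of toluene at B3LYP-D3(BJ)/def2-SVP, in electronic energy, raises the barrier, counted from the separated molecules, by 2.5 kcal/mol.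

Where does the step lead? The path closes with a -32.4 kcal/mol reaction energy between the minima at the two ends of the path, in electronic energy at ωB97M-V/def2-TZVP//B3LYP-D3(BJ)/def2-SVP in the gas phase. The geometry's method gives a -26.1 kcal/mol reaction energy between the minima at the two ends of the path, in electronic energy at B3LYP-D3(BJ)/def2-SVP in the gas phase. Last comes a -38.1 kcal/mol reaction energy between the separate, relaxed molecules of the two sides, in electronic energy at ωB97M-V/def2-TZVP//B3LYP-D3(BJ)/def2-SVP in the gas phase. The blind forecast of -31.0 kcal/mol for the reaction energy in electronic energy between the separate, relaxed molecules of the two sides at ωB97M-V/def2-TZVP//B3LYP-D3(BJ)/def2-SVP in the gas phase was 7.1 kcal/mol too high.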